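`CC(C)(C)[O-:3].C[C@@H]1[CH2:2][O:8]1`

Let us take the drawing slowly, atom by atom. O3 is the charged oxygen of the anion, and the carbon next to it bears three methyl groups. C2 is a methylene carbon that carries two hydrogens and O8, and next to it stands a carbon with a methyl group and one hydrogen. Written out with its labels, the step on the board is `CC(C)(C)[O-:3].C[C@@H]1[CH2:2][O:8]1>>C[C@H]([CH2:2][O:3]C(C)(C)C)[O-:8]`. The second partner is a ring of three atoms, two carbons and one oxygen. The other partner has no ring at all.

As drawn, from left to right, this step is a ring opening of an epoxide by an anionic nucleophile.

Reading across the arrow, O3-C2 forms and C2-O8 breaks. The ring is gone on the right, and the negative charge now stands on O8. The methyl-bearing carbon keeps its bond to O8, and it is a stereocentre on both sides of the arrow. The tert-butyl group rides along on O3, and none of its bonds changes. Both changing bonds meet at C2, so that is the atom to watch. The other ring carbon carries no changing bond.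

We now want energies and distances along the path. For the whole walk, energies are given in electronic energy at B3LYP-D3(BJ)/ma-def2-SVP (with p functions on hydrogen) in a conductor-like polarizable continuum model of methanol, unless something else is named, and a barrier is counted from the complex of the two partners; the geometries were optimised in that medium too. For the bonds, bond orders are Wiberg bond orders in the IAO basis. Along the path the bonds change in one stage.

What stands between O3 and C2, and what has become of the ring bond C2-O8, on the way up? At 23% of the stretch of the path in which the bonds change the electronic energy at B3LYP-D3(BJ)/ma-def2-SVP (with p functions on hydrogen) in a conductor-like polarizable continuum model of methanol is 10.0 kcal/mol above the complex of the two partners, with O3-C2 at 2.35 Å (bond order 0.11), C2-O8 at 1.59 Å (0.77).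

Where does the transition state lie? The transition state comes at 41% of the stretch of the path in which the bonds change.

How high is that saddle point? The calculation gives a barrier in electronic energy above the complex of the two partners at B3LYP-D3(BJ)/ma-def2-SVP (with p functions on hydrogen) in a conductor-like polarizable continuum model of methanol that comes to 13.3 kcal/mol. Beside it stands a barrier in electronic energy above the complex of the two partners at ωB97M-V/def2-TZVP//B3LYP-D3(BJ)/ma-def2-SVP (with p functions on hydrogen) in a conductor-like polarizable continuum model of methanol that comes to 15.3 kcal/mol.

How far have the bond changes come at that point? Judged by how far the bond changes have come at the transition state, 34% on average (under 40% early, over 60% late), the transition state is early; the per cent of the stretch says where it lies on the way, which is another measure.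

And past the saddle point, how do C2 and its two oxygens, O3 and O8, stand? At 75% of the stretch of the path in which the bonds change the electronic energy at B3LYP-D3(BJ)/ma-def2-SVP (with p functions on hydrogen) in a conductor-like polarizable continuum model of methanol is 0.0 kcal/mol above the complex of the two partners, with O3-C2 at 1.82 Å (bond order 0.68), C2-O8 at 2.13 Å (0.21). At 75% of that stretch the path is not yet at its end: the energy there lies 24.2 kcal/mol above the minimum at the product end of the path. The calculation finds a -24.2 kcal/mol reaction energy in electronic energy between the minima at the two ends of the path at B3LYP-D3(BJ)/ma-def2-SVP (with p functions on hydrogen) in a conductor-like polarizable continuum model of methanol.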